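`CO[C:2]1=[C:3](F)[CH2:5][S:4](=O)(=O)[CH2:8]1>>CO[C:2]([C:3](F)=[CH2:5])=[CH2:8].O=[S:4]=O`

`CO[C:2]1=[C:3](O[Si](C)(C)C)[CH2:5][S:4](=O)(=O)[CH2:8]1>>CO[C:2]([C:3](O[Si](C)(C)C)=[CH2:5])=[CH2:8].O=[S:4]=O`

The two reactions drawn here belong to one class: read from left to right, each is a cheletropic loss of sulfur dioxide from a 3-sulfolene to a diene.

Same in both, the fluoro member and the trimethylsiloxy member: the ring skeleton, the methoxy group on C2 and the two oxygens on S4. Each reactant is a five-membered ring of four carbons and one sulfur. Going round from S4, the ring runs through C5, C3, C2 and C8, then closes on S4 again. C5 and C8 are methylene carbons, and the ring double bond lies between C2 and C3.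

Two bonds break, C5-S4 and C8-S4, one on each side of the sulfur. No new connection between atoms forms. C5-C3 rises to a double bond, C2-C8 rises to a double bond, and C3-C2 drops to a single bond.

The one change is the group on C3. The fluoro member has a fluorine there; the trimethylsiloxy member has an oxygen carrying a silicon with three methyl groups. C3 keeps all its neighbours, but it is an end of two bonds that change order, and it sits right next to C5, which loses its bond to S4.

The products are sulfur dioxide and a diene with the chain C8, C2, C3, C5. Its methylene ends are C8 and C5, and the methoxy group and the varied group stay on the two inner carbons.

Two barriers that lie 1.0 kcal/mol or less apart count as too close to call; the numbers compared are electronic energies at B3LYP-D3(BJ)/def2-SVP; either member's barrier starts from the reactant at its lowest located minimum; both media are asked on one set of geometries, optimised in the gas phase.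

In the gas phase one finds a barrier of 19.5 kcal/mol for the fluoro member and of 15.9 kcal/mol for the trimethylsiloxy member; between the two lies a gap of 3.6 kcal/mol, the trimethylsiloxy member being the lower.

The barriers in a conductor-like polarizable continuum model of toluene are 18.9 kcal/mol for the fluoro member and 16.2 kcal/mol for the trimethylsiloxy member; the gap is 2.7 kcal/mol, and the lower barrier is the trimethylsiloxy member's.

The change from the gas phase to the conductor-like model of toluene moves the fluoro member's barrier by -0.6 kcal/mol and the trimethylsiloxy member's by +0.3 kcal/mol; with its sign, as the trimethylsiloxy member's barrier less the fluoro member's, the gap reads -3.6 kcal/mol and then -2.7 kcal/mol: a move of 0.9 kcal/mol.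

Across 397 counted pairs of 293 reactions in this class, a gap moves by 0.4 kcal/mol in the median where a barrier moves by 0.6 kcal/mol (sizes alone), and by 0.8 kcal/mol or less in eight pairs of ten; among the 225 pairs with a called gap in the gas phase the order is the same in the conductor-like model of toluene for 197, the other way round for none and too close to call for 28; this pair is among those counted.

With a further pair of the class in view, what the gap is in the gas phase serves as the estimate in the conductor-like model of toluene, and 0.8 kcal/mol is what eight of ten keep within; against a gap's 0.4 kcal/mol, a barrier's own median move is 0.6 kcal/mol: more, but not twice as much; these numbers leave aside how near the continuum model comes to the truth.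

For this pair the gap's move is 0.9 kcal/mol: beyond the 0.8 kcal/mol of eight in ten; the order of the two holds, with the trimethylsiloxy member the lower in the gas phase as in the conductor-like model of toluene.

How often such an estimate holds was counted on some computed cases of the class; for further cases it may hold less often.

With the geometries unchanged, a better level, ωB97M-V/def2-TZVP, gives gas-phase barriers of 32.4 kcal/mol for the fluoro member and 30.4 kcal/mol for the trimethylsiloxy member.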